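What sits where in `O=[N+]([O-])c1ccc([N:8]=[N+:5]=[N-:1])cc1.CO[C:6](C)=[CH2:2]>>CO[C@@:6]1(C)[N:1]=[N:5][N:8](c2ccc([N+](=O)[O-])cc2)[CH2:2]1`: C6 carries a methoxy group and a methyl group, and its double-bond partner C2 is a bare methylene end. N8 carries the aryl ring, with a nitro group para to it, and N1 is the open end of the azide chain. As drawn, from left to right, this step is a 1,3-dipolar cycloaddition of an azide to an alkene. Partner A is `[N-:1]=[N+:5]=[N:8]c1ccc([N+](=O)[O-])cc1`, which bears N1, N5 and N8, and partner B is `[CH2:2]=[C:6](C)OC`, which bears C2 and C6.

Bookkeeping from the drawing: N8-C2 forms, N1-C6 forms, C2-C6 drops to a single bond and N8-N5 drops to a single bond. The product is a five-membered ring of three nitrogens and two carbons. One convention for later: by bond order is meant the Wiberg bond order in the IAO basis, by charge the IAO charge, at B3LYP-D3(BJ)/def2-SVP.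

From the structures alone one would expect the methoxy oxygen on C6 to push electron density onto C2, and that should make C2 the nucleophilic end of the double bond. The forecaster reasoned that the nitro group would pull density out of the azide and would lower its empty orbital. It mistakenly expected the largest coefficient of that orbital on N8, though in an azide the coefficient is larger on the terminal nitrogen, here N1. From that premise the forecaster concluded that the contact between C2 and N8 should dominate. It expected N8-C2 to be the shorter forming bond at the saddle point and N1-C6 the longer one, with N8-C2 further along in bond order. The forecaster argued that the nitro group would sharpen the orbital match and that early orbital interaction would repay part of the distortion cost. The forecaster also guessed a figure for the barrier on those grounds.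

Now the saddle point. The optimised structure has lengths of 2.16 Å for N8-C2 and 2.19 Å for N1-C6 at the transition state. The forecast of 2.05 Å for N8-C2 was 0.11 Å too short, which counts as a hit. For N1-C6, the forecast of 2.45 Å for N1-C6 was 0.26 Å too long. In bond order, the bond order of N8-C2 at the transition state, 0.33, and that of N1-C6, 0.32, are about the same. Which forming bond has moved further? The blind forecast that N8-C2 would be further along than N1-C6 at the transition state stays open: the calculation does not settle it. The two forming bonds have made 34% of their change in bond order on average at the transition state, and this is an early transition state. The old bonds stand at a bond order of 1.46 for C2-C6 at the transition state and a bond order of 1.36 for N8-N5. The path runs in one stage, with a single imaginary frequency of 342i cm-1.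

Which partner gives up charge? Partner B has given up 0.17 e of charge at the transition state, and partner A has taken up 0.17 e of charge at the transition state.

Now the energies. Energies are given in electronic energy at ωB97M-V/def2-TZVP//B3LYP-D3(BJ)/def2-SVP in the gas phase and a barrier is counted from the separated molecules, unless something else is named. The climb comes out as a 26.3 kcal/mol barrier above the separated molecules, in electronic energy at ωB97M-V/def2-TZVP//B3LYP-D3(BJ)/def2-SVP in the gas phase. The blind forecast of 15.0 kcal/mol for the barrier in electronic energy above the separated molecules at ωB97M-V/def2-TZVP//B3LYP-D3(BJ)/def2-SVP in the gas phase was 11.3 kcal/mol too low. What does bending each partner into shape cost? The electronic distortion energy of partner A at B3LYP-D3(BJ)/def2-SVP in the gas phase, 23.9 kcal/mol, is larger than that of partner B, 12.8 kcal/mol. The 23.9 kcal/mol of electronic energy to distort partner A, the 12.8 kcal/mol of electronic energy to distort partner B and the electronic interaction energy of -18.0 kcal/mol between them add up to the barrier of 18.7 kcal/mol in electronic energy above the separated molecules at B3LYP-D3(BJ)/def2-SVP in the gas phase. The step closes with a reaction energy of -29.2 kcal/mol between the separate, relaxed molecules of the two sides, in electronic energy at ωB97M-V/def2-TZVP//B3LYP-D3(BJ)/def2-SVP in the gas phase.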